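At the reactant end of the path, before any bond has started to change, one neutral molecule stands alone, a six-membered ring of four carbons and two nitrogens, and the step as drawn carries it to two molecules: `C[C:5]1=[C:2](C(F)F)[CH2:3][N:7]=[N:6][CH2:1]1>>C[C:5]([C:2](C(F)F)=[CH2:3])=[CH2:1].[N:7]#[N:6]`. The step drawn here, read from left to right, is a retro-Diels-Alder loss of dinitrogen from a 3,6-dihydropyridazine to a diene.

Reading the reactant around the ring, C1 is a methylene carbon joined to N6 and to C5. N6 and N7 are linked by a double bond. N7 is joined to C3, a second methylene carbon, and C3 is joined to C2. C2-C5 is the ring's one carbon-carbon double bond.

The two carbons of that double bond carry the substituents. C5 bears a methyl group, and C2 bears a difluoromethyl group, whose carbon holds two fluorines and one hydrogen. C1 and C3 carry two hydrogens each, and N6 and N7 carry no substituent. The two sides of the ring differ in this one respect: the carbon next to C1 holds the methyl group, and the carbon next to C3 holds the difluoromethyl group.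

Two bonds break in this step, C3-N7 and C1-N6. No pair of atoms that is unbonded in the reactant becomes bonded in the products. The remaining changes lie in bonds that are already there. C3-C2 rises to a double bond, and C5-C1 rises to a double bond. C2-C5 drops to a single bond. N6-N7, a double bond in the ring, ends as the triple bond of dinitrogen. Every one of the six ring bonds thus changes, either by breaking or in its order, while the bonds to the methyl and difluoromethyl groups stay as drawn.

The two nitrogens leave as `N#N`. The carbons remain as the diene `[CH2:1]=[C:5](C)[C:2](=[CH2:3])C(F)F`, an open chain running C1, C5, C2, C3, with a methylene end at C1 and another at C3. The methyl group is still on C5 and the difluoromethyl group still on C2.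

The drawn structures settle which bonds change and in what sense. They leave open what share of each change has been made at the saddle point. What share of the change in C3-N7 and C1-N6 stands at that point, and where does this step stand among its like?

Energies are electronic, at B3LYP-D3(BJ)/def2-SVP in the gas phase, counted from the minimum at the reactant end of the path; how far a bond has come means the share made of its change in Wiberg bond order between the path's two ends. 10.5 kcal/mol is the barrier, -31.8 kcal/mol the reaction energy. The saddle point has C3-N7 at 1.82 Å (bond order 0.59) and C1-N6 at 1.85 Å (bond order 0.57). The 274 steps of its class, computed alike, have a median of 38% for how far the two breaking bonds have come at the saddle point, and eight of ten lie between 35% and 41%; here it is 39% on the mean: this step lies inside that span. Of these steps the half with a reaction energy of -31.5 kcal/mol or under has its saddle points at a median of 38%, the other half at 39%: within a point of each other: in this class the two halves do not part; this step is of the more downhill half. Beside two other classes computed alike, from the most downhill on, each with its median reaction energy and the median of how far the bonds have come at its saddle points: this step's own class, 274 steps: -31.5 kcal/mol, 38%; 37 steps of the kind a transfer of two hydrogens from formic acid to an imine, drawn as one step: -17.3 kcal/mol, 50%; 158 steps of the kind a loss of carbon monoxide from a furan-2,3-dione to an alpha-oxoketene: +18.8 kcal/mol, 69%. Within 3 points of the median of this step's class: there lie eight of ten or more of its steps, and so much a next step of the class has to allow for. B3LYP-D3(BJ)/def2-SVP puts this step's reaction energy too high: on the same geometries ωB97M-V/def2-TZVP gives -36.9 kcal/mol. At ωB97M-V/def2-TZVP the median reaction energy for this step's class would be about -36 kcal/mol in place of -31.5 kcal/mol.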